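Start with what is drawn. The reactant `[CH:2]1=[N:3]C[CH2:7]O1` is a five-membered ring holding one oxygen and one nitrogen. C2 sits between these two heteroatoms and is drawn with a double bond to N3. C7 is a saturated ring carbon attached directly to the ring oxygen, and it carries H7. The remaining ring carbon is a methylene group that links C7 to N3. With labels on the reacting atoms the step is `C1[N:3]=[CH:2]O[CH2:7]1>>C1[NH:3][CH:2]=[O+][CH-:7]1`. The bond C7-H7 breaks, and the bond N3-H7 forms. In the product `[CH:2]1=[O+][CH-:7]C[NH:3]1` the nitrogen carries the hydrogen, the double bond of C2 is drawn to the oxygen, the oxygen bears a formal positive charge and C7 a formal negative one.

What would one make of this from the drawings alone? The forecaster pictured H7 bridging C7 and N3 across the ring in a cramped cyclic arrangement. It reasoned that separating charge with no surroundings to help should be costly, so the step was expected to run strongly toward higher energy. From that the forecaster concluded that the transition state would be late. The forecaster argued that the bond from C7 to H7 is strong and unactivated (the latter a mistake, since it is α to the ring oxygen), so its stretching should come first, and that the bond to nitrogen would form only afterwards. The forecaster expected a single stage with no hidden intermediate, since it thought that the two charged centres could arise only with the hydrogen transfer. Adding the cost of the bridged arrangement to the cost of the charges, it expected a very high barrier.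

Now the path itself, from the reactant end onward. Two conventions are needed beforehand. On energies: unless something else is named, an energy here is an electronic energy at B3LYP-D3(BJ)/def2-SVP in the gas phase, and a barrier is counted from the minimum at the reactant end of the path. On bonding, by bond order is meant the Wiberg bond order in the IAO basis.

The thing to watch is H7 and its distance to each of its two partners. Near the start of the stretch, 10% into the stretch of the path in which the bonds change, the electronic energy at B3LYP-D3(BJ)/def2-SVP in the gas phase stands at 44.0 kcal/mol above the minimum at the reactant end of the path; N3-H7 is 1.80 Å long (bond order 0.07), C7-H7 is 1.23 Å long (0.86).

Where along this stretch does the top of the hill sit? In the calculation, the transition state lies at 48% of the stretch of the path in which the bonds change. As to that position, the blind forecast that the transition state would be late does not hold: judged by how far the bond changes have come, the transition state is central.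

How high is the top? The path passes over a barrier in electronic energy above the minimum at the reactant end of the path at B3LYP-D3(BJ)/def2-SVP in the gas phase that comes to 81.8 kcal/mol. A single-point energy on the same geometries yields a barrier in electronic energy above the minimum at the reactant end of the path at ωB97M-V/def2-TZVP//B3LYP-D3(BJ)/def2-SVP in the gas phase that comes to 83.6 kcal/mol. The blind forecast of 64.0 kcal/mol for the barrier in electronic energy above the minimum at the reactant end of the path at B3LYP-D3(BJ)/def2-SVP in the gas phase came out 17.8 kcal/mol too low.

Next comes the question of how the two bonds to H7 share the journey. For the carbon side, C7-H7 is half changed at 42% of the stretch of the path in which the bonds change, and for the nitrogen side, N3-H7 is half changed at 44% of that stretch. Turning to the sequence: the blind forecast that C7-H7 would change before N3-H7 along the path stays open: the calculation does not settle it.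

Beyond the top, look again at where H7 stands between nitrogen and carbon. On the product side, 74% into the stretch of the path in which the bonds change, the electronic energy at B3LYP-D3(BJ)/def2-SVP in the gas phase stands at 73.7 kcal/mol above the minimum at the reactant end of the path; N3-H7 is 1.08 Å long (bond order 0.79), C7-H7 is 2.04 Å long (0.12).

What remains is the shape of the whole profile, and here the blind forecast that the path would run in one stage holds: the path runs in one stage.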